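One bond has to be made and two have to be broken in `[SiH3:9][CH2:5][CH2:8][F:3]>>[SiH3:9][F:3].[CH2:5]=[CH2:8]`. Si9-F3 forms. Si9-C5 breaks. C8-F3 breaks. The step drawn here, read from left to right, is a four-centre beta-elimination of a 2-substituted ethylsilane.

The reactant is a single neutral molecule, a saturated, unbranched chain of four heavy atoms running Si9, C5, C8, F3. Si9 stands at one end as a silyl group and carries three hydrogens besides its bond to C5. C5 and C8 are both methylene carbons, each with two hydrogens, joined to one another by a single bond as drawn. F3 stands at the other end, bound to C8 alone; it is the substituent on the second carbon of the ethyl chain, counted from silicon. The molecule bears no further substituent and no formal charge on any atom. Silicon and fluorine, the two atoms of the new bond, are separated in the reactant by both carbons, with no bond between them. All four reacting atoms lie in this one chain, and each of them has a bond that changes. None of the bonds to hydrogen is among those that change. C5-C8 rises to a double bond. Two neutral molecules result: `[F:3][SiH3:9]`, fluorosilane, in which the new Si9-F3 bond stands and Si9 bears three hydrogens and F3; and `[CH2:5]=[CH2:8]`, ethene, in which C5 and C8 share the new double bond and each bears two hydrogens.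

Counted from the reactant at its lowest located minimum: electronic energies, gas phase, geometries from B3LYP-D3(BJ)/def2-SVP throughout. This step's barrier reads 36.2 kcal/mol at B3LYP-D3(BJ)/def2-SVP and 32.5 kcal/mol at B3LYP-D3(BJ)/def2-TZVP, a move by -3.7 kcal/mol. Among the 51 steps of its class computed alike the median move is -2.5 kcal/mol; between -4.0 kcal/mol and -2.0 kcal/mol lie eight of ten: this step lies inside that span. For a next step of this class computed alike: add the class's median to the barrier at B3LYP-D3(BJ)/def2-SVP and allow for 1.5 kcal/mol: in eight of ten or more of these steps the sum lay that near the barrier at B3LYP-D3(BJ)/def2-TZVP. This step's own sum, 33.7 kcal/mol, misses its barrier at B3LYP-D3(BJ)/def2-TZVP by 1.2 kcal/mol: within the allowance; taken as it is, the barrier at B3LYP-D3(BJ)/def2-SVP misses that at B3LYP-D3(BJ)/def2-TZVP by 3.7 kcal/mol; this step is one of the 51 steps counted.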